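Bonds to make and break, read off `C=C[N:6]=[N+:9]=[N-:8].Clc1ccc([C:3]#[CH:4])cc1>>C=C[n:6]1[n:9][n:8][cH:4][c:3]1-c1ccc(Cl)cc1`: N6-C3 and N8-C4 are the two to make, and no link between atoms is drawn as cut. The step drawn here, read from left to right, is a 1,3-dipolar cycloaddition of an azide to an alkyne. The left side holds two molecules. The azide, `C=C[N:6]=[N+:9]=[N-:8]`, is vinyl azide: a chain of three nitrogens, N6, N9 and N8, with a vinyl group on N6, a formal plus charge on the middle atom N9 and a formal minus charge on the end atom N8. The alkyne, `[CH:4]#[C:3]c1ccc(Cl)cc1`, has a terminal triple bond, C3-C4; C3 bears a phenyl ring with a chlorine para to the alkyne, and C4 bears a hydrogen. The right side holds one molecule, `C=C[n:6]1[n:9][n:8][cH:4][c:3]1-c1ccc(Cl)cc1`, a triazole: a five-membered ring of three nitrogens and two carbons. N6-C3 joins the nitrogen with the vinyl group to the carbon with the chlorophenyl ring, which puts these two groups on neighbouring ring atoms. N8-C4 joins the end nitrogen to the carbon with the hydrogen. C3-C4 drops to a double bond in the ring as drawn. The formal charges on N9 and N8 are gone from the product as drawn. Only the level of the energy changes: the geometries are those of B3LYP-D3(BJ)/def2-SVP; the comparison is of electronic energies in the gas phase; a reaction energy is the difference between the separate, relaxed molecules of the two sides. This step's reaction energy reads -70.0 kcal/mol at B3LYP-D3(BJ)/def2-SVP and -62.7 kcal/mol at B3LYP-D3(BJ)/def2-TZVP; the shift is +7.3 kcal/mol. Over 427 counted steps of this class, the median shift is +8.2 kcal/mol and eight of ten fall between +7.1 kcal/mol and +9.3 kcal/mol; this step, one of those counted, lies inside that span. With a further step of this class in hand, add 8.2 kcal/mol to the value at B3LYP-D3(BJ)/def2-SVP, and the result estimates its reaction energy at B3LYP-D3(BJ)/def2-TZVP; the margin is 1.1 kcal/mol, that span's farthest reach from its median; the margin is on the shift between the two levels alone, not on how accurate either level is. Worked on this step, -70.0 kcal/mol plus 8.2 kcal/mol makes -61.8 kcal/mol; the calculation at B3LYP-D3(BJ)/def2-TZVP has -62.7 kcal/mol, a gap of 0.9 kcal/mol, inside the margin.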